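What could the forecaster see, and what not? It saw the drawn structures, the list of bonds that change, and the level and medium. It saw no number of the calculation.

What do the structures show? The reactant `C[C:6]1=[CH:4][C:7](C)(C)[C:5]1(N)N` is a ring of four carbon atoms. C6 bears a methyl group and is drawn with a double bond to C4. C7 bears two methyl groups, and C5 bears two amino groups. The product `C[C:6]([CH:4]=[C:7](C)C)=[C:5](N)N` is an open chain, one molecule.

Which bonds change between the two drawings? C5-C7 breaks. C5-C6 rises to a double bond, C6-C4 drops to a single bond, and C7-C4 rises to a double bond. The four reacting atoms form a ring of four at the transition state.

How did the forecaster reach its barrier? The forecaster reasoned that the two amino groups on C5 would feed electron density from their nitrogen lone pairs into the orbital that opens on C5. It expected this help to bring the barrier below that of a ring without substituents. The forecaster thought that the two methyl groups on C7 would add a small push toward opening, and it thought that the methyl group on C6 would count for almost nothing.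

How did it place the transition state? The forecaster argued that opening the small ring and gaining a conjugated chain should release energy. It reasoned that this release, along with the help from the amino groups, would put the transition state close to the reactant side. The forecaster expected the breaking bond to be stretched there but to remain short of its separation in the open chain.

What do the words bond order and charge mean in what comes next? Here by bond order is meant the Wiberg bond order in the IAO basis, by charge the IAO charge, at B3LYP-D3(BJ)/def2-SVP on the data set's geometries.

What does the saddle point look like? The calculation gives C5-C7 at 2.24 Å at the transition state, with a C5-C7 bond order of 0.41. On how far this bond has changed: C5-C7 stands at 55% of its change in bond order.

What of the other three ring bonds? The calculation gives a C5-C6 bond order of 1.19, a C6-C4 bond order of 1.58 and a C7-C4 bond order of 1.28.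

Where does the charge sit on the two carbon atoms that part? The calculation puts 0.23 e on C5 and -0.03 e on C7.

How are the energies counted? Throughout, the level is B3LYP-D3/TZVP in the gas phase and the energies are given in electronic energy, unless something else is named; a barrier is counted from the reactant as the data set optimised it on its own. Bond orders and charges are ours, at B3LYP-D3(BJ)/def2-SVP on the geometries of the RGD1 data set; the energies are that set's own, at B3LYP-D3/TZVP; the set assigned the saddle point to this reaction with a trained classifier, and it reports no path followed from it at a DFT level. The data set lists this step in the opposite direction: the side told here as the reactant is the one that it lists as the product, and the barrier told here is counted from the data set's own energies of the saddle point and of that side.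

How high is the barrier? The calculation gives a 25.1 kcal/mol barrier in electronic energy at B3LYP-D3/TZVP in the gas phase (above the reactant as the data set optimised it on its own).

What separates the two sides in energy? The calculation gives a reaction energy in electronic energy at B3LYP-D3/TZVP in the gas phase (between the molecules of the two sides, each as the data set optimised it on its own) that comes to -21.5 kcal/mol.

And the way back? For ring closure the calculation gives a 46.6 kcal/mol reverse barrier in electronic energy at B3LYP-D3/TZVP in the gas phase (above the product as the data set optimised it on its own).

What became of the forecast, item by item? On the barrier: the blind forecast of 23.0 kcal/mol for the barrier in electronic energy at B3LYP-D3/TZVP in the gas phase (above the reactant as the data set optimised it on its own) came out 2.1 kcal/mol too low.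

On the length of the breaking bond: the blind forecast of 2.08 Å for C5-C7 at the transition state came out 0.16 Å too short.

On the position of the saddle point: the blind forecast that the transition state would be early does not hold: the saddle point is central.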